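I start with the drawing. The reactant is `C/[C:1](=[N:9]\O)[CH2:8][CH:7]=O`. C1 carries a methyl group and is doubly bonded to N9. N9 carries a hydroxyl group. On the other side of C1 sits the methylene carbon C8, and C8 holds the aldehyde carbon C7. The product is `C[C:1]([N:9](O)[CH:7]=O)=[CH2:8]`. There the formyl group sits on nitrogen, and C8 has become a terminal methylene carbon.

I write down the bond changes. C7-N9 forms. C8-C7 breaks. C8-C1 rises to a double bond. C1-N9 drops to a single bond. The reacting atoms C7, C8, C1 and N9 close a ring of four atoms at the transition state. I commit to that: a formyl group moves from carbon to nitrogen.

What would one expect from the structures alone? The forecaster reasoned that a four-membered cyclic arrangement with a carbonyl carbon as the migrating atom should overlap poorly, so the climb should be costly. The forecaster pictured the lone pair on N9 reaching toward the aldehyde carbon C7 as the opening motion. It reasoned that the carbon-carbon bond would let go only once C7 was bound to nitrogen. The new bond was therefore expected to change before the breaking one. The forecaster expected a path in two stages, making and then breaking, and it expected no true intermediate between them. The forecaster judged the oxime and the enamide to be of comparable stability, so the transition state should lie near the middle of the path.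

Now I walk the path. I fix my conventions before any number: the level is B3LYP-D3(BJ)/def2-SVP in the gas phase and the energies are given in electronic energy, unless something else is named; a barrier is counted from the minimum at the reactant end of the path. One thing on the bonds as well: the bond orders are of Wiberg's kind, in the IAO basis.

I look at the two bonds to C7 at the start of the stretch. In the calculation, at 1% of the stretch of the path in which the bonds change the electronic energy at B3LYP-D3(BJ)/def2-SVP in the gas phase is 12.1 kcal/mol above the minimum at the reactant end of the path, with C7-N9 at 2.21 Å (bond order 0.10), C8-C7 at 1.55 Å (0.95).

What to watch next? The distance from C7 to nitrogen, and the bond that ties C7 to the methylene carbon. I go on to the middle of the stretch, where at 49% of that stretch the energy is 44.8 kcal/mol, with C7-N9 at 1.55 Å (bond order 0.75), C8-C7 at 1.85 Å (0.64).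

Where is the top? The transition state lies at 52% of the stretch of the path in which the bonds change. On its position: the blind forecast that the transition state would be central holds: judged by how far the bond changes have come, the transition state is central.

Which of the two bonds has come further there? C7-N9 is further along than C8-C7 at the transition state. For each bond I also note its midpoint: C7-N9 reaches half of its change at 42% of the stretch of the path in which the bonds change, and C8-C7 reaches half of its change at 54% of that stretch. As for the sequence, the blind forecast that C7-N9 would change before C8-C7 along the path has the numbers leaning its way: they put C7-N9 ahead, though not by enough on every measure for a firm call. Then the shape of the path. The forecast that the path would run in two stages does not hold: along the path the bonds change in one stage.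

How high is the top? The computed path has a 45.3 kcal/mol barrier in electronic energy above the minimum at the reactant end of the path at B3LYP-D3(BJ)/def2-SVP in the gas phase. A single-point energy on the same geometries yields a 47.3 kcal/mol barrier in electronic energy above the minimum at the reactant end of the path at ωB97M-V/def2-TZVP//B3LYP-D3(BJ)/def2-SVP in the gas phase. Concerning the height, the blind forecast of 40.0 kcal/mol for the barrier in electronic energy above the minimum at the reactant end of the path at B3LYP-D3(BJ)/def2-SVP in the gas phase lies 5.3 kcal/mol under the calculated value.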